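`C=[C:6]([N:5]=[C:2](N)N)[O:3]N`

Let us start with the bonds. C2-O3 forms and C6-O3 breaks, so the aminooxy group on O3 leaves C6 and lands on C2. In the drawing, C2-N5 drops to a single bond and C6-N5 rises to a double bond. We write the reactant as `C=[C:6]([N:5]=[C:2](N)N)[O:3]N` and the product as `C=[C:6]=[N:5][C:2](N)(N)[O:3]N`.

What do the structures tell us? In the reactant, C6 carries a terminal methylene group, the nitrogen N5 and the oxygen O3, while C2 holds two amino groups and is doubly bonded to N5. In the product, C2 has four single bonds: two amino groups, N5 and O3. C6 now sits between two double bonds, one to the methylene carbon and one to N5. O3 travels from one neighbour of N5 to the other, and at the saddle point the reacting atoms C2, O3, C6 and N5 form a ring of four atoms.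

We located the saddle point and the minima on both sides at B3LYP-D3(BJ)/def2-SVP; every other level is a single point on those geometries. That leaves us with questions. How high is the climb to that four-membered arrangement? And how much does the number move when we change the level?

Before any energy goes on the board, our convention: unless something else is named, an energy here is an electronic energy at B3LYP-D3(BJ)/def2-SVP in the gas phase, and a barrier is counted from the minimum at the reactant end of the path.

We take the shifts before the barriers themselves. Going to the next functional and basis set, set against B3LYP-D3(BJ)/def2-SVP, M06-2X/def2-TZVP//B3LYP-D3(BJ)/def2-SVP raises the barrier, counted from the minimum at the reactant end of the path, by 4.3 kcal/mol, both in electronic energy in the gas phase. For the remaining triple-zeta level, set against B3LYP-D3(BJ)/def2-SVP, ωB97M-V/def2-TZVP//B3LYP-D3(BJ)/def2-SVP moves the barrier, counted from the minimum at the reactant end of the path, by 0.7 kcal/mol, which counts as about the same, both in electronic energy in the gas phase.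

Now the barriers themselves, side by side: the calculation gives that the barrier in electronic energy above the minimum at the reactant end of the path in the gas phase, always with the saddle point and the minima on both sides as optimised at B3LYP-D3(BJ)/def2-SVP, comes to 48.8 kcal/mol at B3LYP-D3(BJ)/def2-SVP, 49.8 kcal/mol at B3LYP/def2-SVP, 53.1 kcal/mol at M06-2X/def2-TZVP and 49.4 kcal/mol at ωB97M-V/def2-TZVP.

What about the reaction energy between the two minima? At the geometry's own level the calculation gives a reaction energy of 19.9 kcal/mol in electronic energy between the minima at the two ends of the path at B3LYP-D3(BJ)/def2-SVP in the gas phase. Next we write a reaction energy of 14.7 kcal/mol in electronic energy between the minima at the two ends of the path at M06-2X/def2-TZVP//B3LYP-D3(BJ)/def2-SVP in the gas phase. Beside it stands a reaction energy of 14.7 kcal/mol in electronic energy between the minima at the two ends of the path at ωB97M-V/def2-TZVP//B3LYP-D3(BJ)/def2-SVP in the gas phase.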